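Student: How close can one get to the barrier and the transition-state geometry of `[H]/N=[C:1](/C)[O:4][CH2:8]C>>C[CH:8]=[O:4].[H]/N=[CH:1]/C` just by looking at the structures?

Begin with what the forecaster could see. It had the drawn reactant `[H]/N=C(/C)OCC`, the two products `CC=O` and `[H]/N=C/C`, and the list of bonds that change. It saw no number of any calculation: no length, no bond order, no energy.

The structures themselves say this. In the reactant, C1 carries the imine nitrogen, a methyl group and O4. O4 is bonded to C8, and C8 carries a methyl group and H8. In the products, the former H8 sits on C1 and O4 belongs to the aldehyde. So C1-H8 forms, C8-H8 breaks and C1-O4 breaks. The reacting atoms C1, O4, C8 and H8 make a ring of four atoms at the transition state.

From here the forecaster reasoned toward its guesses. It reasoned that a ring of this size would place the moving hydrogen at an acute angle, poorly suited to the orbitals of both carbons. The forecaster concluded that the barrier should therefore be costly, in the range it thought usual for four-centre hydrogen transfers. It argued that the bonds lost and the bonds gained should come close to cancelling. The forecaster inferred that the transition state would then be central. For the geometry it expected C1-O4 to be considerably stretched but not broken, and it expected the new bond C1-H8 to be about half formed.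

Bond orders (Wiberg, IAO basis) and IAO charges are ours, at B3LYP-D3(BJ)/def2-SVP on the geometries of the RGD1 data set. The saddle point and the energies are that set's own: electronic energies at B3LYP-D3/TZVP in the gas phase, each side as the set optimised it, each molecule on its own. The set assigned the saddle point to this reaction with a trained classifier, and it reports no path followed from it at a DFT level.

Take the geometry of the ring before the energies. For the new bond to hydrogen, the optimised saddle point has a C1-H8 distance of 1.47 Å at the transition state. On that length, the forecast of 1.40 Å for C1-H8 is 0.07 Å shorter than the calculated value and counts as a hit. The bond that H8 gives up shows a C8-H8 distance of 1.31 Å. Next comes the carbon-oxygen bond of the imidate, for which the same structure gives a C1-O4 distance of 2.00 Å. The forecast of 1.95 Å for C1-O4 is 0.05 Å shorter than the calculated value and counts as a hit.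

How far has each bond come? In bond orders, C1-H8 stands at 34% of its change in bond order, and C8-H8 stands at 45% of its change in bond order. For the third bond, C1-O4 stands at 71% of its change in bond order. The summary over the ring is that on average the three forming and breaking bonds stand at 50% of their change in bond order. As to where the saddle point lies between the two sides, the blind forecast that the transition state would be central holds: this is a central transition state.

Now the energies. Between the reactant and the two products the calculation finds a 16.5 kcal/mol reaction energy. The forecaster had expected the bonds lost and gained to come close to cancelling, but at this level the separate products lie further uphill than that. For the back reaction there is a 62.7 kcal/mol reverse barrier above the separate products. In the forward direction the saddle point stands as a 79.2 kcal/mol barrier above the reactant. Here the blind forecast of 66.0 kcal/mol for the barrier lies 13.2 kcal/mol under the calculated value.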